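What could the forecaster see, and what was hidden from it? It saw two drawn molecules, the list of bonds that change, and the question asked; it saw no energy and no geometry. The structures are `C[NH:7]C` and `C=[C:3](C)[C:4]#N`, and the products are `C[N:7](C)[C:4]#N` and `C=[CH:3]C`. To fix the names, partner A is `C[NH:7]C`, which bears H7 and N7, and partner B is `C=[C:3](C)[C:4]#N`, which bears C3 and C4. Read off the drawing, N7-C4 forms and H7-C3 forms, while N7-H7 breaks and C3-C4 breaks. The reacting atoms close a ring of four atoms at the transition state.

The forecaster reasoned that no ionic intermediate would be stabilised without a surrounding medium, so that all four changes should happen in one motion through that small ring. It thought that the bridging hydrogen would lie off the axis of both of its bonds, and that the carbon-carbon bond to be cleaved should be a strong one. Both points, the forecaster argued, should make the passage costly. It expected some relief from the cyano carbon, which in the forecaster's view could begin to accept the nitrogen lone pair. The forecaster judged that the two sides of the reaction should be roughly balanced in energy, and it concluded that such a balance would put the transition state in the middle of the path. From that middle position the forecaster inferred that the new nitrogen-carbon bond should still be stretched, and that the hydrogen would be lengthened from nitrogen yet still bound to it.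

What has to be known now? The geometry of the saddle point comes before anything else. How close has nitrogen come to the cyano carbon? The optimised structure has N7-C4 measuring 1.50 Å at the transition state, against N7-C4 measuring 1.33 Å at the product end of the path. On that distance, the blind forecast of 1.95 Å for N7-C4 at the transition state came out 0.45 Å too long. And how much has the amine let go of its hydrogen? The path begins with N7-H7 measuring 1.02 Å at the reactant end of the path, and the saddle point shows N7-H7 measuring 1.34 Å at the transition state. The forecast of 1.30 Å for N7-H7 came out 0.04 Å too short, which counts as a hit.

Lengths alone do not say how much of each change is done, and that question needs a common scale. For what follows, the charges are IAO charges and the bond orders are of Wiberg's kind, in the IAO basis, at B3LYP-D3(BJ)/def2-SVP. On this scale N7-C4 has made 71% of its change in bond order at the transition state, and H7-C3 has made 40% of its change in bond order. For the two bonds that break, N7-H7 has made 54% of its change in bond order, and C3-C4 has made 49% of its change in bond order. In the calculation on average the four forming and breaking bonds stand at 54% of their change in bond order. As to where the saddle point lies on the path, the blind forecast that the transition state would be central holds: the transition state is central.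

How high is the pass itself? A convention is needed before any energy is named: barriers are counted from the separated molecules; unless something else is named they are given in electronic energy, in the gas phase, at ωB97M-V/def2-TZVP//B3LYP-D3(BJ)/def2-SVP. Does the answer depend on the functional? Keeping the structures of the saddle point and of the minima on both sides as B3LYP-D3(BJ)/def2-SVP gave them, the barrier in electronic energy above the separated molecules in the gas phase is 77.0 kcal/mol at B3LYP-D3(BJ)/def2-SVP, 84.4 kcal/mol at M06-2X/def2-TZVP and 85.0 kcal/mol at ωB97M-V/def2-TZVP. For the height of the pass, the blind forecast of 50.0 kcal/mol for the barrier in electronic energy above the separated molecules at ωB97M-V/def2-TZVP//B3LYP-D3(BJ)/def2-SVP in the gas phase came out 35.0 kcal/mol too low.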